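Which bonds change in `C[Si](C)(C)/[CH:7]=[CH:5]\[CH:8]=[CH:9]/[CH:1]=[CH2:2]>>C[Si](C)(C)[C@@H:7]1[CH2:2][CH:1]=[CH:9][CH:8]=[CH:5]1`, and how high is the barrier of this step?

The answer starts at the ends of the chain. C7 carries a trimethylsilyl group and one hydrogen, and its neighbour C5 carries one hydrogen and no other group. At the other end, C2 is a methylene end, joined by its double bond to C1. C8, C9 and C1 each carry one hydrogen, so the silyl group is the one substituent on the chain. The six carbons C7, C5, C8, C9, C1 and C2 form an open chain with three alternating double bonds. As drawn, C5 and C1 stand cis across the central double bond C9-C8, and the silyl group stands cis to C8 across C5-C7. No atom bears a formal charge, and no atom leaves.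

The product is a ring of six carbons, a cyclohexadiene with the silyl group on C7. Reading round it gives C7, C2, C1, C9, C8, C5 and back to C7. So the two ends of the chain have been joined: C2-C7 forms, and it is the one new bond. This is an electrocyclic ring closure. The double bonds must then be redrawn around the chain. C2-C1 drops to a single bond, C9-C8 drops to a single bond, and C5-C7 drops to a single bond. C1-C9 rises to a double bond, and C8-C5 rises to a double bond. The reactant has three double bonds; the product has two, plus the new single bond. Every carbon keeps its hydrogens, and the carbon-silicon bond stays as drawn. C2 remains a methylene group, now inside the ring, and C7 becomes a stereocentre.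

That leaves the height of the barrier.

Energies are electronic, at B3LYP-D3(BJ)/def2-SVP; the barrier is counted from the minimum at the reactant end of the path; each number in a solvent rests on single points at the gas-phase geometries and is set against the gas phase; 0.5 kcal/mol or less counts as about the same.

For this step the calculation gives a barrier of 19.7 kcal/mol in the gas phase.

In acetonitrile the conductor-like model lowers the barrier by 0.2 kcal/mol and SMD lowers it by 0.6 kcal/mol: the first counts as about the same as in the gas phase.

In toluene the conductor-like model lowers the barrier by 0.2 kcal/mol and SMD lowers it by 0.4 kcal/mol: both count as about the same as in the gas phase.

In the conductor-like model the barrier comes out about the same in acetonitrile and in toluene: 0.0 kcal/mol apart.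

C7 bears the silyl group in both structures as drawn.

Charges are IAO charges.

The labelled atoms are the six chain carbons C7, C5, C8, C9, C1 and C2 as drawn, and at them C2-C7 forms, C1-C9 and C8-C5 rise to double bonds, and C2-C1, C9-C8 and C5-C7 drop to single bonds.

At the transition state the labelled atoms bear about as much charge, signs aside, as at the reactant end of the path.

Take 100 steps computed alike whose labelled atoms bear about as much charge, signs aside, at the transition state: acetonitrile in the conductor-like model lowers the barrier in 48 of them, leaves it about the same in 35 and raises it in 17; this step is among the 35 with about the same barrier; in SMD acetonitrile lowers this step's barrier.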